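At the reactant end two molecules lie side by side in a complex, with all their bonds as drawn. One is `[CH:7]#[N+:4][NH-:9]`, a chain of three heavy atoms: C7 carries a hydrogen and is drawn with a triple bond to N4, N4 bears the formal positive charge, and N9, with its own hydrogen, bears the negative one. The other is `COC(=O)[C:6]#[C:3]C(F)(F)F`, an alkyne whose C6 carries the methyl ester group and whose C3 carries the trifluoromethyl group.

The product is `COC(=O)[c:6]1[nH:9][n:4][cH:7][c:3]1C(F)(F)F`. To reach it, C7-C3 forms and N9-C6 forms, so a ring closes; as drawn it holds two nitrogens and three carbons. The ester group stays on C6, next to N9, and the trifluoromethyl group stays on C3, next to C7.

What is open? How many stages does the path have? Where on it does the transition state lie, and how high? How do the two new bonds stand beside each other there?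

On the number of stages, the path runs in one stage. The reacting atoms C7, N4, N9, C6 and C3 make up a ring of five atoms at the transition state.

Reading bond changes needs a convention: by bond order is meant the Wiberg bond order in the IAO basis, by charge the IAO charge. As for the place of the saddle point, the transition state lies at 20% of the stretch of the path in which the bonds change. By the same measure, judged by how far the bond changes have come, the transition state is early.

How do the two new bonds compare at that point? In the optimised structure, C7-C3 and N9-C6 are about equally far along at the transition state.

The height needs a convention too: barriers are counted from the complex of the two partners; unless something else is named they are given in electronic energy, in the gas phase, at B3LYP-D3(BJ)/def2-SVP. The calculation finds a barrier in electronic energy above the complex of the two partners at B3LYP-D3(BJ)/def2-SVP in the gas phase that comes to 4.9 kcal/mol. A single-point energy on the same geometry yields a barrier in electronic energy above the complex of the two partners at ωB97M-V/def2-TZVP//B3LYP-D3(BJ)/def2-SVP in the gas phase that comes to 5.8 kcal/mol.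

Beyond the saddle point the things to look at are the two distances between the partners and the energy that goes with them. Where does each new bond pass the midpoint of its change? According to the bond orders, C7-C3 reaches half of its change at 46% of the stretch of the path in which the bonds change, and N9-C6 reaches half of its change at 60% of that stretch.

A point of the path lies between these two marks, and there both contacts can be inspected side by side: 51% into the stretch of the path in which the bonds change, the electronic energy at B3LYP-D3(BJ)/def2-SVP in the gas phase stands at 12.2 kcal/mol below the complex of the two partners; C7-C3 is 1.78 Å long (bond order 0.77), N9-C6 is 2.21 Å long (0.51).

What remains is the product end, where both new bonds belong to the closed ring. The quantities to look at are again the two lengths, their bond orders, and the energy relative to the starting complex. There, 99% into that stretch the energy stands at -83.4 kcal/mol; C7-C3 is 1.45 Å long (bond order 1.24), N9-C6 is 1.42 Å long (1.20).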